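`COC/[CH:5]=[S+:6]/[O-:1].COC(=O)[C:2]#[C:9]C(F)(F)F`

Study notes, one step. The bonds change in a ring of five atoms: C5, S6 and O1 from one molecule, C2 and C9 from the other. Drawn out, the reaction is `COC/[CH:5]=[S+:6]/[O-:1].COC(=O)[C:2]#[C:9]C(F)(F)F>>COC[C@H:5]1[S:6][O:1][C:9](C(F)(F)F)=[C:2]1C(=O)OC`. As drawn, from left to right, this step is a 1,3-dipolar cycloaddition of a sulfine (a thiocarbonyl oxide) to an alkyne. Partner A is `COC/[CH:5]=[S+:6]/[O-:1]`, which bears O1, C5 and S6, and partner B is `COC(=O)[C:2]#[C:9]C(F)(F)F`, which bears C2 and C9.

Reading the drawing: C5-C2 and O1-C9 form, and these two new bonds close the ring. C5-S6 drops to a single bond. C2-C9 is drawn triple on the left and double on the right. S6-O1 is drawn single on both sides, with a plus on S6 and a minus on O1 on the left and no formal charges on the right. Substituents: C5 carries a hydrogen and the methoxymethyl group, C2 the ester group, C9 the trifluoromethyl group. Open questions for myself: how far apart are the ends of the new bonds at the saddle point, which way does charge move between the partners, what does bending each partner cost, how high is the climb, and where does the step end?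

Start with the saddle point, which has C5-C2 at 2.45 Å and O1-C9 at 1.92 Å at the transition state. The same two pairs of atoms finish at a C5-C2 distance of 1.52 Å at the product end of the path and an O1-C9 distance of 1.33 Å.

Definitions for what comes next: bond orders are Wiberg bond orders in the IAO basis and charges are IAO charges, at B3LYP-D3(BJ)/def2-SVP. How far has each new bond come at the saddle point? The optimised structure has a C5-C2 bond order of 0.23 at the transition state and an O1-C9 bond order of 0.39. C5-C2 has made 22% of its change in bond order, and O1-C9 has made 33% of its change in bond order. The two forming bonds have made 27% of their change in bond order on average, and the saddle point is early. The three bonds present in the partners show a C5-S6 bond order of 1.44 at the transition state, a C2-C9 bond order of 2.36 and an S6-O1 bond order of 1.11.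

Which way does charge move? Partner A has given up 0.15 e of charge at the transition state, and partner B has taken up 0.15 e of charge at the transition state.

Now energies. What follows is electronic energy at ωB97M-V/def2-TZVP on geometries from B3LYP-D3(BJ)/def2-SVP in the gas phase wherever nothing else is named, with each barrier counted from the complex of the two partners. What does bending each partner into its shape at the saddle point cost? The electronic distortion energy of partner B at B3LYP-D3(BJ)/def2-SVP in the gas phase, 10.3 kcal/mol, is larger than that of partner A, 9.2 kcal/mol. Against that cost stands an electronic interaction energy of -18.9 kcal/mol between the two distorted partners at the transition state at B3LYP-D3(BJ)/def2-SVP in the gas phase.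

How high is the climb? The calculation gives a 15.9 kcal/mol barrier in electronic energy above the complex of the two partners at ωB97M-V/def2-TZVP//B3LYP-D3(BJ)/def2-SVP in the gas phase. And where does the step end? It closes with a reaction energy in electronic energy between the minima at the two ends of the path at ωB97M-V/def2-TZVP//B3LYP-D3(BJ)/def2-SVP in the gas phase that comes to -55.6 kcal/mol.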